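`CC(C)[C:2]#[N+:9][O-:7].CO[C:4]#[CH:5]>>CO[c:4]1[c:2](C(C)C)[n:9][o:7][cH:5]1`

`Clc1cccc([C:2]#[N+:9][O-:7])c1.CO[C:4]#[CH:5]>>CO[c:4]1[c:2](-c2cccc(Cl)c2)[n:9][o:7][cH:5]1`

Read from left to right, both reactions drawn here are of one class: each is a 1,3-dipolar cycloaddition of a nitrile oxide to an alkyne.

One group is changed between the two drawings: the group on C2 of the nitrile oxide, an isopropyl group in the isopropyl member and a 3-chlorophenyl group in the 3-chlorophenyl member. That group sits directly on C2, an atom that takes a new bond. The chlorine of the 3-chlorophenyl member stands on the benzene ring, meta to the ring carbon bonded to C2. The rest of the nitrile oxide is common to both members: C2 is triple-bonded to N9, N9 carries the positive charge and O7 the negative one. The partner is the same alkyne in both members, with a methoxy group on C4, a hydrogen on C5, and a triple bond joining C4 and C5. Two bonds form, C2-C4 and O7-C5, and these close the ring. No bond breaks as drawn. C2-N9 drops to a double bond, and C4-C5 drops to a double bond. Each product is an isoxazole, a five-membered ring of C2, N9, O7, C5 and C4, with the methoxy group on C4, the hydrogen on C5 and the changed group on C2, next to the methoxy-bearing carbon.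

The two barriers have the same kind of zero: the separated molecules; all barriers here are electronic energies in the gas phase; the energies at both levels rest on the geometries optimised at B3LYP-D3(BJ)/def2-SVP; gaps of 1.0 kcal/mol or less are left uncalled.

For the isopropyl member the barrier at B3LYP/def2-SVP is 15.6 kcal/mol, for the 3-chlorophenyl member it is 16.9 kcal/mol; between the two lies a gap of 1.3 kcal/mol, the isopropyl member being the lower.

At B3LYP-D3(BJ)/def2-SVP, the isopropyl member has a barrier of 9.8 kcal/mol and the 3-chlorophenyl member one of 11.0 kcal/mol: the two lie 1.2 kcal/mol apart, and the isopropyl member has the lower barrier.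

The barriers move by -5.8 kcal/mol for the isopropyl member and by -5.9 kcal/mol for the 3-chlorophenyl member between B3LYP/def2-SVP and B3LYP-D3(BJ)/def2-SVP; with its sign, as the 3-chlorophenyl member's barrier less the isopropyl member's, the gap reads +1.3 kcal/mol and then +1.2 kcal/mol: a move of 0.1 kcal/mol.

Taking the counted pairs of the class together, 182 pairs of 139 reactions, a gap moves by 0.5 kcal/mol in the median where a barrier moves by 6.2 kcal/mol (sizes alone), and by 1.0 kcal/mol or less in eight pairs of ten; the order that is called at B3LYP/def2-SVP, in 102 pairs, stands at B3LYP-D3(BJ)/def2-SVP in 87, is turned round in none and is too close to call in 15; the count takes in this pair too.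

When a further pair of the class is taken up, take the gap at B3LYP/def2-SVP as the estimate of the gap at B3LYP-D3(BJ)/def2-SVP, usually to within 1.0 kcal/mol; a barrier by itself moves by 6.2 kcal/mol in the median, at least twice as far as a gap (0.5 kcal/mol); these numbers leave aside how near either level comes to the truth.

With 0.1 kcal/mol, the move of this pair's gap lies within the allowance of 1.0 kcal/mol; the pair's order holds: the isopropyl member has the lower barrier at B3LYP/def2-SVP and at B3LYP-D3(BJ)/def2-SVP.

How often such an estimate holds was counted on some computed cases of the class; for further cases it may hold less often.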